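A: Here is the whole step. `c1ccc(-n2nncc2SC[C:3](c2ccco2)=[O:6])cc1.[IrH+:1]<-1<-2<-3<-4<-5(<-[c]6(C)[c]4([c-]1(C)[c]3(C)[c]62C)C)[N:7](CC[NH2:5]5)S(=O)(=O)C>>c1ccc(-n2nncc2SC[C@H:3](c2ccco2)[OH:6])cc1.[Ir+:1]1<-2<-3<-4<-5([NH:5]CC[N:7]1S(=O)(=O)C)<-[c-]1(C)[c]2([c]5([c]4([c]13C)C)C)C`. As drawn, C3-H1 and O6-H5 form, and Ir1-H1 and N5-H5 break.

B: The step is the reduction of a carbonyl group by an iridium hydride and the amine bound beside it.

A: What stands behind the figures we are about to read?

B: Energies and geometries were computed with a neural network potential named OrbMol v2.

A: Then read the drawing with me. What sits on the metal?

B: The ligands on Ir1 at the start include pentamethylcyclopentadienyl and a mesylated ethylenediamine. H1 sits on Ir1 itself, and H5 sits on N5, which also carries another hydrogen. Ir1, N5, N7 and the carbon chain between the nitrogens form a ring.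

A: And the other partner?

B: It is a ketone. C3 carries O6, a furan ring and a methylene group. That methylene leads through sulfur to a triazole ring, and a phenyl group sits on a nitrogen of that ring. In the product form, C3 is the carbon of a secondary alcohol.

A: Does the system carry a net charge?

B: The whole is neutral, as the charges drawn on the metal and on its ring cancel.

A: Do the partners drift apart at either end?

B: At the start and at the end the two drawn molecules make up one complex.

A: How far does the hydrogen on the metal travel toward carbon?

B: Ir1-H1 passes from 1.59 Å in the reactant form to 1.87 Å in the transition structure. C3-H1 is 1.27 Å at the saddle point and 1.10 Å in the product form.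

A: And the hydrogen on the amine, on its way to oxygen?

B: N5-H5 runs from 1.02 Å in the reactant form to 1.08 Å in the transition state. In the product form O6-H5 measures 0.98 Å.

A: Do the hydrogens travel one after the other, or together, and along what kind of path?

B: The hydride still bridges metal and carbon at the saddle point, nearer to carbon, while the proton is on the move. The angle Ir1-H1-C3 measures 149° in the transition structure. The angle N5-H5-O6 is 160° in the transition state. The saddle-point length of O6-H5 is left out, as the method fixes it less well.

A: Does the carbonyl link stretch gradually on the way to the alcohol?

B: In the reactant form O6-C3 is 1.22 Å, at the saddle point 1.30 Å, in the product form 1.41 Å.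

A: Does the metal keep its hold on the nitrogens once the hydrogens have left?

B: Ir1-N5 moves from 2.16 Å in the reactant form to 2.11 Å at the transition state and to 1.98 Å in the product form. In the reactant form Ir1-N7 is 2.12 Å, at the saddle point 2.08 Å, in the product form 2.01 Å.

A: What lies behind the energies, then?

B: OrbMol v2 was fitted to ωB97M-V/def2-TZVPD; a small network trained at that level on similar steps corrected its electronic energies.

A: How tall is the climb?

B: Values are gas-phase electronic energy, counted from the first minimum. The step climbs over a 10.6 kcal/mol barrier. The start is one located arrangement of the partners, in one conformer, which need not be the lowest.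

A: Where does the step come to rest?

B: The end lies 8.4 kcal/mol below the start. The electronic energies include no zero-point energy, while a hydrogen moves in this step.

A: What about the rest of the cycle around this step?

B: Only this step of the cycle was calculated.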